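The bonds to be made and broken stand in the labelled reaction `C[N+:2](C)([C@@H:8](c1ccccc1Cl)[CH:6]=[CH2:5])[O-:3]>>C[N:2](C)[O:3][CH2:5]/[CH:6]=[CH:8]\c1ccccc1Cl`: C5-O3 forms and C8-N2 breaks. As drawn, from left to right, this step is a [2,3]-Meisenheimer rearrangement of an allylic amine oxide. The reactant `[CH2:5]=[CH:6][C@H:8](c1ccccc1Cl)[N+:2](C)(C)[O-:3]` is an electrically neutral molecule that carries two formal charges on neighbouring atoms. N2 is a tetravalent nitrogen with a formal positive charge, and O3, bound to N2 and to no other atom, bears a formal negative charge. Besides O3, N2 carries two methyl groups and C8. C8 is a stereocentre with four different substituents: N2, one hydrogen, a chlorinated benzene ring and C6. The chlorine sits on the ring carbon ortho to the carbon attached to C8. C6 bears one hydrogen and is joined by a double bond to C5, a terminal methylene carbon with two hydrogens. Read along the bonds, O3, N2, C8, C6 and C5 make up an open chain of five atoms, with O3 at one end and C5 at the other. C5-O3 forms between the two ends of that chain, and C8-N2 breaks within it. C5-C6 drops to a single bond, and C6-C8 rises to a double bond. The two methyl groups stay on N2, the ring and its chlorine stay on C8, and the nitrogen-oxygen bond is present on both sides of the arrow. Reactant and product are isomers. In the product `C[N:2](C)[O:3][CH2:5]/[CH:6]=[CH:8]\c1ccccc1Cl` both formal charges are gone: N2 is a neutral trivalent nitrogen, and O3 now links it to the methylene carbon C5. The stereocentre at C8 is gone too, and C8 is now an alkene carbon bearing the ring and one hydrogen. As drawn, C5 and the ring stand on the same side of the new double bond. In this class one molecule passes through the saddle point; level, geometries and harmonic frequencies: B3LYP-D3(BJ)/def2-SVP; an ideal gas, 298.15 K, 1 atm; barriers count from the reactant at its lowest located minimum. From electronic to Gibbs free energy a barrier adds three changes: zero-point energy, thermal enthalpy, and entropy times minus the temperature. In electronic energy 10.2 kcal/mol, in free energy 10.4 kcal/mol: this reaction's correction comes to +0.2 kcal/mol. The entropy term alone comes to +1.2 kcal/mol: a single molecule keeps its translation and nearly all its rotation on the way to the saddle point. Over 33 counted reactions of the class: a median of -0.9 kcal/mol, -1.8 kcal/mol to -0.3 kcal/mol for four in five; here it lies over that range. What to try on a further reaction of the class: take off 0.9 kcal/mol, allow a margin of 0.9 kcal/mol; at least four cases in five stayed inside that. Here: 9.3 kcal/mol with the median correction, 10.4 kcal/mol by the calculation: 1.1 kcal/mol apart, outside the margin.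

How often such an estimate holds was counted on some computed cases of the class; for further cases it may hold less often.

On the same geometries the more reliable ωB97M-V/def2-TZVP gives this step an electronic barrier of 20.1 kcal/mol.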